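What has to be known before anything else is what the drawing holds: `c1(N/N=C/c2nc(cs2)[C@H](N[C:7]([O:3][C:9](C)(C)[CH3:2])=[O:4])C)ncnc2sc(C(C)(C)C)cc12>>n1cnc(c2cc(sc21)C(C)(C)C)N/N=C/c1scc([C@H](N[C:7](=[O:3])[OH:4])C)n1.[CH2:2]=[C:9](C)C`.

The forecaster reasoned that the three alkyl groups on C9 should stabilise positive charge well. It concluded that the carbon-oxygen bond to C9 would stretch ahead of the hydrogen transfer. The forecaster pictured the transition state as a tight ion pair of a tert-butyl cation and a carbamate anion. That anion's carbonyl oxygen would pull a proton from a methyl group. The forecaster expected H2 to sit somewhat closer to carbon, with O4-H2 short of a finished hydroxyl bond.

What of the nitrogen on C7? The forecaster argued that its lone pair should push electron density onto O4. It reasoned that O4 would become more basic and that the leaving group would share its charge across both oxygens. That should lower the barrier slightly against a tert-butyl ester. The forecaster judged that the thiazole, hydrazone and thienopyrimidine parts would have little effect beyond mild polarisation. It expected no stabilisation of the charge separation in the gas phase. The forecaster inferred the height of the barrier from the temperatures it assumed for eliminations from tertiary alkyl groups.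

In kind, the step is a loss of isobutene from a tert-butyl carbamate.

Before any number, the drawing itself fixes what must change. O4-H2 forms, while O3-C9 and C2-H2 break. C9-C2 turns into a double bond, C7-O3 rises to a double bond and C7-O4 turns into a single bond. In the reactant H2 sits on C2; in the product the former H2 sits on O4.

An energy needs a footing. Gas-phase electronic energy is meant, counted from the minimum on the reactant side. The source of energies and coordinates is a neural network potential, OrbMol v2. The potential aims to copy ωB97M-V in def2-TZVPD. A small network taught on related steps at the potential's target DFT level corrected the electronic energies.

How high is the step? The calculation returns an activation barrier of 42.3 kcal/mol, and the blind forecast of 39.0 kcal/mol for the barrier was 3.3 kcal/mol too low. And what of the products' side? Next comes an 11.8 kcal/mol reaction energy from the first minimum to the last, where the products stay together as one complex. One starting conformer underlies the barrier.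

How far has each bond changed at the transition state? To ask that at all, a measure is needed: GFN2-xTB yielded the bond orders, of Wiberg's kind. Around C7 the computation yields C7-O4 with a bond order of 1.35 at the transition state and C7-O3 with a bond order of 1.44. The tert-butyl part holds C9-C2 with a bond order of 1.37. The three bonds drawn as forming or breaking show O4-H2 with a bond order of 0.29, O3-C9 with a bond order of 0.19 and C2-H2 with a bond order of 0.53.

What do the lengths say? On the carbon side of H2, the optimised structures have C2-H2 at 1.09 Å at the path's start and C2-H2 measuring 1.26 Å in the transition structure. The bond to the leaving oxygen is the next to ask about. Computed values give an O3-C9 length of 1.46 Å in the path's first minimum and O3-C9 measuring 2.21 Å at the saddle point. The forecast of 2.40 Å for O3-C9 came out 0.19 Å too long. One question remains, the new bond to the hydrogen. Here the structures hold O4-H2 measuring 0.98 Å at the path's product end and O4-H2 measuring 1.41 Å at the saddle point. The forecast of 1.35 Å for O4-H2 lay 0.06 Å too short. The electronic energies hold no zero-point energy, while a hydrogen moves in this step.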